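You asked: how high is the barrier for this step, and which of its several numbers do I quote?

Start with the groups on the reacting atoms in the step `COC(=O)[C@H]1C[C@:4]2(C)[N:7]=[N:3][C@H:1]1[N:9]=[N:5]2>>COC(=O)[C@H]1C[C:4](C)=[N:7][N:3]=[CH:1]1.[N:9]#[N:5]`. C4 carries a methyl group and is bonded to N5 and N7. C1 carries a hydrogen and is bonded to N9 and N3. The ring carbon next to C1 carries the ester group. The step drawn here, read from left to right, is a retro-Diels-Alder loss of dinitrogen from the bicyclic adduct of an azine and an alkene. Reading the two sides against each other, C4-N5 and N9-C1 break. C4-N7 and C1-N3 rise to a double bond, N3-N7 drops to a single bond, and N5-N9 rises to a triple bond.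

From the structures alone, one would expect a strongly downhill reaction. The forecaster reasoned that the triple bond of dinitrogen would be extremely strong and that the ring would gain two conjugated carbon-nitrogen double bonds. It reasoned that the bonds being broken should be long and weak, and that the barrier should be low.

Now for the numbers. For everything that follows, the level is ωB97M-V/def2-TZVP//B3LYP-D3(BJ)/def2-SVP in the gas phase and the energies are given in electronic energy, unless something else is named; a barrier is counted from the reactant at its lowest located minimum. The calculation gives a barrier of 12.3 kcal/mol in electronic energy above the reactant at its lowest located minimum at ωB97M-V/def2-TZVP//B3LYP-D3(BJ)/def2-SVP in the gas phase. The blind forecast of 12.0 kcal/mol for the barrier in electronic energy above the reactant at its lowest located minimum at ωB97M-V/def2-TZVP//B3LYP-D3(BJ)/def2-SVP in the gas phase was 0.3 kcal/mol too low, which counts as a hit. The step as a whole carries a reaction energy in electronic energy between the separate, relaxed molecules of the two sides at ωB97M-V/def2-TZVP//B3LYP-D3(BJ)/def2-SVP in the gas phase that comes to -36.2 kcal/mol. Concerning the overall energy change, the blind forecast of -56.0 kcal/mol for the reaction energy in electronic energy between the separate, relaxed molecules of the two sides at ωB97M-V/def2-TZVP//B3LYP-D3(BJ)/def2-SVP in the gas phase was 19.8 kcal/mol too low.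

So which barrier do you quote? That depends on the kind of energy, so take them one at a time. The vibrational correction comes in with a barrier of 10.5 kcal/mol in electronic energy with zero-point energy above the reactant at its lowest located minimum at ωB97M-V/def2-TZVP//B3LYP-D3(BJ)/def2-SVP in the gas phase.

The enthalpy of activation is the enthalpy of the saddle point minus that of the reactant. For this step the computed value is a barrier of 10.8 kcal/mol in enthalpy above the reactant at its lowest located minimum at ωB97M-V/def2-TZVP//B3LYP-D3(BJ)/def2-SVP in the gas phase.

Moving on to free energy, the step has a barrier of 10.2 kcal/mol in free energy (harmonic, 1 atm) above the reactant at its lowest located minimum at ωB97M-V/def2-TZVP//B3LYP-D3(BJ)/def2-SVP in the gas phase. With the other standard state, the entry is a barrier of 10.2 kcal/mol in free energy (harmonic, 1 M) above the reactant at its lowest located minimum at ωB97M-V/def2-TZVP//B3LYP-D3(BJ)/def2-SVP in the gas phase. Treating the low modes differently yields a barrier of 10.2 kcal/mol in free energy (low modes after Grimme, 1 atm) above the reactant at its lowest located minimum at ωB97M-V/def2-TZVP//B3LYP-D3(BJ)/def2-SVP in the gas phase. Making both changes at once yields a barrier of 10.2 kcal/mol in free energy (low modes after Grimme, 1 M) above the reactant at its lowest located minimum at ωB97M-V/def2-TZVP//B3LYP-D3(BJ)/def2-SVP in the gas phase.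

Last comes the starting point of the count. Back in electronic energy, the count can begin at the end of the path itself, and there the calculation has a barrier of 12.3 kcal/mol in electronic energy above the minimum at the reactant end of the path at ωB97M-V/def2-TZVP//B3LYP-D3(BJ)/def2-SVP in the gas phase.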